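Note to self: start with what sits on the reacting atoms. The nitrogen compound `COC(=O)[N-:8]/[N+:4](C)=[N:7]/C` is a chain of three nitrogens. N8 at one end carries the methoxycarbonyl group and a formal minus charge. N4 in the middle carries a methyl group and a formal plus charge. N7 at the other end carries a methyl group and is drawn with a double bond to N4. The other reactant, `c1cc([C:3]#[CH:5])co1`, is a furan with an alkyne on a ring carbon that is not bonded to the ring oxygen. C3 is the inner alkyne carbon, bonded to the furan, and C5 is the terminal one, which carries the hydrogen.

The whole step as drawn: `COC(=O)[N-:8]/[N+:4](C)=[N:7]/C.c1cc([C:3]#[CH:5])co1>>COC(=O)[N:8]1[N:4](C)[N:7](C)[CH:5]=[C:3]1c1ccoc1`.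

Reading it forward, the chain has two ends, N8 and N7, and the alkyne has two carbons, C3 and C5, so a ring can close between them. The drawing pairs N7 with C5 and N8 with C3. Two bonds form, N7-C5 and N8-C3. The furan-bearing carbon therefore lands on the nitrogen with the ester group, and the hydrogen-bearing carbon lands on a nitrogen with a methyl group. N7-N4 drops to a single bond. C5-C3 is triple in the alkyne and double in the product. N4-N8 stands single in both drawings. The formal charges on N8 and N4 are gone in the product, and N4 ends with three single bonds: to N8, to N7 and to its methyl carbon. The product is a five-membered ring of three nitrogens and two carbons, in the sequence N8, N4, N7, C5, C3, with one double bond. At the saddle point the reacting atoms form a ring of five atoms.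

No structure was relaxed in a solvent: each number there rests on single points at the gas-phase geometries and is set against the gas phase; energies are electronic, at B3LYP-D3(BJ)/def2-SVP, the barrier counted from the complex of the two partners; 0.5 kcal/mol or less counts as about the same.

For this ring closure the calculation finds a barrier of 15.0 kcal/mol in the gas phase.

Acetonitrile raises the barrier by 1.6 kcal/mol in the conductor-like model and raises it by 1.3 kcal/mol in SMD.

The ester group on N8 and the furan on C3 stay intact as drawn.

Toluene raises the barrier by 0.9 kcal/mol in the conductor-like model and raises it by 0.6 kcal/mol in SMD.

The methyl groups on N4 and N7 stay in place as drawn.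

In the conductor-like model the barrier comes out 0.7 kcal/mol higher in acetonitrile than in toluene.

The charges are IAO charges.

The labelled atoms are N8, N4 and N7 of the nitrogen chain and C3 and C5 of the alkyne: N7-C5 and N8-C3 form, N7-N4 drops to a single bond, C5-C3 goes from triple to double as drawn, and N4-N8 stands single in both drawings.

The labelled atoms bear 0.22 e less charge, whatever its sign, at the transition state than at the reactant end of the path.

Of every 100 steps computed alike whose labelled atoms bear over 0.10 e less charge, signs aside, at the transition state, acetonitrile in the conductor-like model lowers the barrier in 31, leaves it about the same in 35 and raises it in 34: this step is one of the 34 with the higher barrier; in SMD acetonitrile raises this step's barrier.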